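`O=[C:9]1[CH2:6][C@@:8](c2ccccc2)(c2ccc(Br)cc2)[O:3]1>>O=[C:9]=[O:3].Brc1ccc([C:8](c2ccccc2)=[CH2:6])cc1`

`O=[C:9]1[CH2:6][C@:8](c2ccccc2)(c2ccccc2F)[O:3]1>>O=[C:9]=[O:3].Fc1ccccc1[C:8](c1ccccc1)=[CH2:6]`

As drawn, from left to right, either reaction is a loss of carbon dioxide from a beta-lactone ([2+2] cycloreversion to an alkene).

In both reactions the reactant is a beta-lactone, a molecule whose ring holds four atoms. O3, C9, C6 and C8 make up that ring, in that order, and a bond joins C8 to O3. C9 is the carbonyl carbon: it carries the exocyclic oxygen and is joined to the ring oxygen O3 and to C6. C6 is a methylene carbon with two hydrogens. C8 carries no hydrogen: besides O3 and C6 it bears two aryl rings, one of which is an unsubstituted phenyl ring in both reactants.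

The bond changes are the same in the two reactions. C6-C9 breaks and C8-O3 breaks. C6-C8 rises to a double bond, and O3-C9 rises to a double bond.

The one group that differs is the second aryl ring on C8, an atom that loses a bond. In the 4-bromophenyl member this ring carries bromine on the ring carbon opposite the one joined to C8; in the 2-fluorophenyl member it carries fluorine on a ring carbon next to that one. Neither halogen is bonded to a reacting atom.

Each reaction gives carbon dioxide, made of C9, O3 and the carbonyl oxygen, and an alkene with a methylene end at C6. The alkene has both aryl rings on C8: phenyl with 4-bromophenyl in the 4-bromophenyl member, phenyl with 2-fluorophenyl in the 2-fluorophenyl member.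

Both members' barriers are counted from the reactant at its lowest located minimum; one set of geometries, from B3LYP-D3(BJ)/def2-SVP, serves both levels; the numbers compared are electronic energies in the gas phase; no lower barrier is named where the two lie within 1.0 kcal/mol.

At B3LYP-D3(BJ)/def2-SVP the barrier is 27.2 kcal/mol for the 4-bromophenyl member and 29.7 kcal/mol for the 2-fluorophenyl member: the 4-bromophenyl member has the lower one, by 2.5 kcal/mol.

The 4-bromophenyl member's barrier stands at 34.8 kcal/mol and the 2-fluorophenyl member's at 36.8 kcal/mol at ωB97M-V/def2-TZVP, a gap of 2.0 kcal/mol with the 4-bromophenyl member as the lower.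

Set against B3LYP-D3(BJ)/def2-SVP, ωB97M-V/def2-TZVP moves the 4-bromophenyl member's barrier by +7.6 kcal/mol and the 2-fluorophenyl member's by +7.1 kcal/mol; the gap between the two, counted as the 2-fluorophenyl member's barrier less the 4-bromophenyl member's, changes from +2.5 kcal/mol to +2.0 kcal/mol, by 0.5 kcal/mol.

Over 196 counted pairs, made of 106 reactions of this class, 6.1 kcal/mol is the median size of a barrier's move and 0.8 kcal/mol that of a gap's; eight of ten gaps move by 2.0 kcal/mol or less; of the 151 pairs whose gap is called at B3LYP-D3(BJ)/def2-SVP, the order is kept at ωB97M-V/def2-TZVP by 119, turned round by 4 and too close to call for 28; this pair is among those counted.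

With a further pair of the class in view, the gap at ωB97M-V/def2-TZVP is usually found within 2.0 kcal/mol of the gap at B3LYP-D3(BJ)/def2-SVP; against a gap's 0.8 kcal/mol, a barrier's own median move is 6.1 kcal/mol: twice as much or more; the 2.0 kcal/mol comes from the spread of the gaps' moves and holds nothing of the error of either level.

For this pair the gap's move is 0.5 kcal/mol: within the 2.0 kcal/mol of eight in ten; the order of the two holds, with the 4-bromophenyl member the lower at B3LYP-D3(BJ)/def2-SVP as at ωB97M-V/def2-TZVP.

How often such an estimate holds was counted on some computed cases of the class; for further cases it may hold less often.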